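Question: for the loss of carbon monoxide from `[H]/N=C(\C)C(=O)C(=O)NO`, how high is the barrier, how long are the two breaking bonds at the saddle point, and where along the path does the saddle point lie?

The forecaster could see the drawn structures, the list of bonds that change, and the level and medium of the calculation. It could see no energy, no length and no bond order. The labelled reaction is `[H]/N=C(\C)[C:3](=O)[C:6](=[O:7])[NH:5]O>>[O+:7]#[C-:6].[H]/N=C(\C)[C:3](=O)[NH:5]O`. In the reactant `[H]/N=C(\C)[C:3](=O)[C:6](=[O:7])[NH:5]O`, C6 is a carbonyl carbon that carries O7 and is joined on one side to the ketone carbon C3 and on the other side to N5, which bears a hydroxy group and a hydrogen. C3 in turn is joined to the imine carbon, which carries a methyl group. In the products, C6 and O7 leave as `[C-:6]#[O+:7]`. N5 is then attached directly to C3 in `[H]/N=C(\C)[C:3](=O)[NH:5]O`. So C6-C3 breaks, N5-C6 breaks, and N5-C3 forms.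

The forecaster pictured a shift of nitrogen from one carbon to its neighbour, with N5 expected to bridge C3 and C6 at the saddle point. The forecaster reasoned that two sigma bonds to C6 must be given up, and that the gain from the triple bond of carbon monoxide would come only past the saddle point. It thought the hydroxy group on N5 would weaken the nitrogen as a donor. It reasoned that the carbonyl group at C3 could accept the incoming lone pair, which should help somewhat. The forecaster judged the overlap in the three-centre arrangement to be poor, so it expected a costly step. For the geometry, the forecaster expected the carbon-carbon bond to be stretched considerably. The nitrogen's bond to C6 should be stretched less, since the forecaster thought that nitrogen would keep its grip on C6 until it had a firm hold on C3. With both breaking bonds expected to be elongated and the triple bond not yet complete, the forecaster guessed a central transition state.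

Now the computed result, beginning with the geometry. N5, C3 and C6 form a three-membered ring at the saddle point, with O7 outside it. The carbon-carbon bond starts as C6-C3 at 1.54 Å at the reactant end of the path, and the optimised saddle point has C6-C3 at 1.80 Å at the transition state. The forecast of 2.05 Å for C6-C3 is 0.25 Å longer than the calculated value. The amide bond starts as N5-C6 at 1.34 Å at the reactant end of the path, and the saddle point shows N5-C6 at 1.63 Å at the transition state. On this second length, the forecast of 1.75 Å for N5-C6 is 0.12 Å longer than the calculated value and counts as a hit. The new bond appears there as N5-C3 at 1.63 Å, and the structure has a single imaginary frequency of 411i cm-1.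

How far have the bonds come? A word on terms: by bond order is meant the Wiberg bond order in the IAO basis, by charge the IAO charge, at B3LYP-D3(BJ)/def2-SVP. In these terms N5-C3 stands at 54% of its change in bond order at the transition state, C6-C3 stands at 42% of its change in bond order, and N5-C6 stands at 45% of its change in bond order. The bond to oxygen is found as C6-O7 with a bond order of 2.08. Over the ring, the three forming and breaking bonds have made 47% of their change in bond order on average, and the calculation assigns a synchronicity of 0.93 at the transition state. The path runs in one stage. As to the place of the saddle point, the blind forecast that the transition state would be central holds: the transition state is central.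

What remains is the energy. For what follows, the level is ωB97M-V/def2-TZVP//B3LYP-D3(BJ)/def2-SVP in the gas phase and the energies are given in electronic energy, unless something else is named; a barrier is counted from the minimum at the reactant end of the path. The two ends of the path are linked by a reaction energy in electronic energy between the minima at the two ends of the path at ωB97M-V/def2-TZVP//B3LYP-D3(BJ)/def2-SVP in the gas phase that comes to -1.2 kcal/mol. The climb to the three-membered ring is found as a barrier in electronic energy above the minimum at the reactant end of the path at ωB97M-V/def2-TZVP//B3LYP-D3(BJ)/def2-SVP in the gas phase that comes to 59.6 kcal/mol. Regarding this height, the blind forecast of 58.0 kcal/mol for the barrier in electronic energy above the minimum at the reactant end of the path at ωB97M-V/def2-TZVP//B3LYP-D3(BJ)/def2-SVP in the gas phase lies 1.6 kcal/mol under the calculated value and counts as a hit.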